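Notes to self on the ring closure of `C=C(C)N/N=N/N` to `[H]/N=N/N1NC1(C)C`. The forecaster could see the two drawn structures, the list of bonds that change, the method and the medium. It could see no energy, no length and no bond order. Whatever it said about the saddle point came from the drawings alone.

What the drawings show. The labelled reaction is `C[C:3](N/[N:7]=[N:5]/[NH2:2])=[CH2:9]>>[H]/[N:2]=[N:5]/[N:7]1N[C:3]1(C)[CH3:9]`. The reactant is an open chain: a carbon-carbon double bond C3-C9 with a methyl group on C3, an amino nitrogen on C3, then N7, N5 and the terminal N2, which carries H2. Two bonds form and one breaks. C9-H2 forms, so the methylene end becomes a second methyl group on C3. C3-N7 forms, and that closes a three-membered ring out of C3, N7 and the amino nitrogen between them. N2-H2 breaks. As drawn, N2-N5 rises to a double bond, N7-N5 drops to a single bond, and C3-C9 drops to a single bond. The reacting atoms H2, N2, N5, N7, C3 and C9 make up a ring of six atoms at the transition state.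

Now the forecast, retold briefly. The forecaster reasoned that the hydrogen would have to cross from the nitrogen end of the chain to a weakly basic carbon. It thought that the cyclic arrangement for this transfer would be poorly aligned with the pi systems. It also argued that the small ring in the product should be costly, and that the transition state should carry much of that cost. The forecaster judged that the methyl group and the amino nitrogen on the substituted carbon would help the hydrogen transfer somewhat, but that they would not ease the closing of the ring. From all this it expected a high barrier. The forecaster reasoned that an energy-consuming, ring-forming step should have a late transition state. It expected the bond from nitrogen to hydrogen to be well stretched there. It expected the new carbon-nitrogen bond to be substantially formed, yet it thought that this bond would still exceed a normal single bond in length.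

On to the calculation, geometry to begin with. For the ring-closing bond, the optimised saddle point has C3-N7 measuring 1.60 Å at the transition state, to be set beside C3-N7 measuring 1.46 Å at the product end of the path. The blind forecast of 2.05 Å for C3-N7 at the transition state was 0.45 Å too long. The hydrogen's old bond comes next: the path starts with N2-H2 measuring 1.02 Å at the reactant end of the path, and the saddle point shows N2-H2 measuring 1.16 Å at the transition state. On that distance, the forecast of 1.35 Å for N2-H2 was 0.19 Å too long. The hydrogen's new partner is found as C9-H2 measuring 1.66 Å, against C9-H2 measuring 1.10 Å at the product end of the path.

How far has each bond come? A definition for later reading: by bond order is meant the Wiberg bond order in the IAO basis, by charge the IAO charge, at B3LYP-D3(BJ)/def2-SVP. For the ring closure, C3-N7 has made 71% of its change in bond order at the transition state. For the hydrogen's two bonds, N2-H2 has made 27% of its change in bond order, and C9-H2 has made 27% of its change in bond order. N2-H2 and C9-H2 are about equally far along at the transition state. The two nitrogen-nitrogen bonds appear as N2-N5 with a bond order of 1.35 at the transition state and N7-N5 with a bond order of 1.35, and the former alkene as C3-C9 with a bond order of 1.28. As for the sequence, along the path C3-N7 changes before C9-H2, and along the path C3-N7 changes before N2-H2. Along the path the bonds change in one stage. On average the three forming and breaking bonds stand at 42% of their change in bond order at the transition state. Position of the saddle point: the blind forecast that the transition state would be late does not hold: the transition state is central.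

Energies go at the end of these notes. The convention: unless something else is named, an energy here is an electronic energy at ωB97M-V/def2-TZVP on geometries from B3LYP-D3(BJ)/def2-SVP in the gas phase, and a barrier is counted from the minimum at the reactant end of the path. Across the whole step the computation yields a reaction energy of 22.2 kcal/mol in electronic energy between the minima at the two ends of the path at ωB97M-V/def2-TZVP//B3LYP-D3(BJ)/def2-SVP in the gas phase. For the climb I keep all three methods on one line: on the geometries optimised at B3LYP-D3(BJ)/def2-SVP, the saddle point's and those of the minima on both sides, the barrier in electronic energy above the minimum at the reactant end of the path in the gas phase comes to 67.3 kcal/mol at B3LYP-D3(BJ)/def2-SVP, 66.4 kcal/mol at M06-2X/def2-TZVP and 66.2 kcal/mol at ωB97M-V/def2-TZVP. And the height: the blind forecast of 45.0 kcal/mol for the barrier in electronic energy above the minimum at the reactant end of the path at ωB97M-V/def2-TZVP//B3LYP-D3(BJ)/def2-SVP in the gas phase was 21.2 kcal/mol too low.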